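In `c1ccc(-[c:2]2[n:7][cH:10][cH:4][n:11][n:6]2)cc1` a phenyl group sits on C2, and C4, across the six-membered ring from it, carries a hydrogen. The ring holds three nitrogens, N6, N7 and N11, and three carbons, C2, C4 and C10. In `C/[CH:3]=[CH:1]/C=O` a methyl group sits on C3 and an aldehyde group on C1, the two ends of a carbon-carbon double bond drawn trans. C3 and C1 each carry one hydrogen as well.

The whole step as drawn is `c1ccc(-[c:2]2[n:7][cH:10][cH:4][n:11][n:6]2)cc1.C/[CH:3]=[CH:1]/C=O>>C[C@@H:3]1[C@@:2]2(c3ccccc3)[N:7]=[CH:10][C@H:4]([N:11]=[N:6]2)[C@H:1]1C=O`.

As drawn, from left to right, this step is a Diels-Alder reaction of an azine with an alkene or allene.

Which bonds are new on the product side? Two bonds form, C2-C3 and C4-C1. Each joins a carbon of the triazine ring to a carbon of the alkene, and the two molecules of the left side become one.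

Which bonds are gone? As drawn, no bond breaks, and what changes elsewhere is the order of bonds. C3-C1 drops to a single bond. In the triazine ring, C2-N6, C2-N7, C4-N11 and C10-C4 drop to single bonds, while N6-N11 and N7-C10 each rise to a double bond.

What has the product become? It is a bicyclic skeleton in which C2 and C4 are the bridgeheads, linked by three bridges of two atoms each: C3 with C1, N7 with C10, and N6 with N11.

What do the reacting carbons look like now? All four are stereocentres as drawn, and C2, with its phenyl group, is the one among them that bears no hydrogen.

The geometries, the harmonic frequencies and the energies all come from one level, B3LYP-D3(BJ)/def2-SVP in the gas phase; throughout this class two molecules become one; a reaction energy here is the product side's energy less the reactant side's, taken between the separate, relaxed molecules of the two sides; each species counts as an ideal gas at 1 atm, 298.15 K.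

This step's reaction energy: -4.9 kcal/mol in electronic energy, 12.9 kcal/mol in free energy; the correction is +17.8 kcal/mol.

The entropy term alone comes to +15.4 kcal/mol: the product is one molecule where two moved and turned freely, and that motion is now vibration; the rest of the correction, +2.4 kcal/mol, is zero-point energy and thermal enthalpy.

Across all classes, over 22,021 computed steps in which two molecules become one (none larger than 28 non-hydrogen atoms), the corrections have their median at +18.1 kcal/mol; +16.1 kcal/mol to +19.7 kcal/mol holds four in five; for a similar step of a class not counted here: add 18.1 kcal/mol to its electronic reaction energy; margin 2.0 kcal/mol. The margin is too narrow for some kinds of joining, though, whose correction is only about 15 kcal/mol.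

+18.7 kcal/mol is the median correction of 586 counted steps of this one class; four in five of them lie from +17.4 kcal/mol to +20.2 kcal/mol; this step's own correction lies inside that range.

With the class known, add 18.7 kcal/mol to a further step's electronic reaction energy to get the one in free energy, with a margin of 1.5 kcal/mol (how far that range reaches from its median); a margin here is on the correction alone, not on the reaction energy's own accuracy.

The coarser rule, worked on this step, gives 13.2 kcal/mol where the calculation has 12.9 kcal/mol: 0.3 kcal/mol apart, inside the coarser rule's margin of 2.0 kcal/mol.

Worked with the class's median, -4.9 kcal/mol plus 18.7 kcal/mol comes to 13.8 kcal/mol, 0.9 kcal/mol from the computed 12.9 kcal/mol, inside the class's margin of 1.5 kcal/mol; of the two the rule by the count of molecules lands nearer. On the same geometries the more reliable ωB97M-V/def2-TZVP gives this step an electronic reaction energy of -11.6 kcal/mol.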